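Look at the reaction as drawn, and at the groups on and next to its reacting atoms: `C=[C:8]=[C:5](O)[CH:1]=O>>C=[CH:8][C:5](O)=[C:1]=O`. A class here gathers steps in which the same bonds change; in this step a carbon-hydrogen bond forms, a carbon-hydrogen bond breaks, a carbon-carbon single bond becomes a double bond and a carbon-carbon double bond becomes a single bond; its fellow members are steps that start from one molecule, from a public data set, recomputed here. For the class it counts which bonds change and which of them share an atom, nothing else in the molecule; no member has more than 8 non-hydrogen atoms.

Start with the reactant. What does C5 carry? A hydroxyl group, and it is one end of an allene: a double bond joins it to C8, and a second double bond joins C8 to a terminal methylene group. C8 bears no hydrogen in the reactant. On its other side C5 has a single bond to C1, the carbon of an aldehyde group, which carries a doubly bonded oxygen and the hydrogen H1. Which bonds have to change? H1 passes from C1 across to C8, so C1-H1 breaks and C8-H1 is the new bond. And the carbon chain between them? C5-C1 rises to a double bond, and C5-C8 drops to a single bond. At the saddle point the reacting atoms C1, C5, C8 and H1 form a ring of four atoms. What is new in the product? It is a ketene: C1 now has double bonds to C5 and to oxygen, and C8 bears the former H1 in a vinyl group on C5.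

Barriers from the minimum at the reactant end of the path, in electronic energy, in the gas phase, on geometries optimised at B3LYP-D3(BJ)/def2-SVP. Between B3LYP-D3(BJ)/def2-SVP and ωB97M-V/def2-TZVP this step's barrier moves by +4.8 kcal/mol: from 49.6 kcal/mol to 54.4 kcal/mol. The 194 steps of its class computed alike show +2.6 kcal/mol in the median for that change, eight of ten between +1.6 kcal/mol and +4.5 kcal/mol: this step lies over the upper end of that span. Take the barrier at B3LYP-D3(BJ)/def2-SVP of a next step computed alike and add the median of its class; the barrier at ωB97M-V/def2-TZVP should lie within 1.9 kcal/mol of that: of the steps counted, eight of ten or more bear that out. 4.8 kcal/mol is this step's miss with nothing added, 2.2 kcal/mol its miss with the median added (49.6 kcal/mol gives 52.2 kcal/mol, against 54.4 kcal/mol at ωB97M-V/def2-TZVP); the second is outside the allowance. This step is one of the 194 steps counted.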